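I begin with the groups on the drawing: `N[C:9](=[CH2:7])[CH:3](N)[OH:8]>>N/[C:9]([CH2:7][OH:8])=[CH:3]\N`. C3 carries an amino group and the hydroxyl oxygen O8. C9 carries the other amino group and stands between C3 and C7. C7 is a methylene end, joined to C9 by a double bond. I commit to the bond list now. C7-O8 forms. C3-O8 breaks. C7-C9 drops to a single bond, and C9-C3 rises to a double bond. The reacting atoms form a ring of four atoms at the transition state.

Now the forecaster's reasoning. It judged that a pericyclic shift of one oxygen across three carbons would be awkward. From the structures one would expect C3-O8 to loosen ahead of the new bond at C7. The forecaster reasoned that the nitrogen lone pair on C3 would push into the emerging empty orbital there. The oxygen would be a poor leaving group without proton assistance, so it should stay bound to the skeleton and slide toward C7. Cleavage should lead and recombination should follow, so the forecaster concluded that the path would run in two stages. The forecaster expected product and reactant to be roughly comparable in energy, so the transition state should sit near the middle of the path. The forecaster thought that a poor leaving group would make the shift costly even with amino help.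

Now I walk the path. What follows is electronic energy at B3LYP-D3(BJ)/def2-SVP in the gas phase wherever nothing else is named, with each barrier counted from the minimum at the reactant end of the path. The bond orders are of Wiberg's kind, in the IAO basis and the charges are IAO charges. I watch C7-O8 and C3-O8. 25% into the stretch of the path in which the bonds change, the electronic energy at B3LYP-D3(BJ)/def2-SVP in the gas phase stands at 43.5 kcal/mol above the minimum at the reactant end of the path; C7-O8 is 2.56 Å long (bond order 0.08), C3-O8 is 1.93 Å long (0.60).

Where does the transition state lie? The transition state comes at 59% of the stretch of the path in which the bonds change. The blind forecast that the transition state would be central holds: judged by how far the bond changes have come, the transition state is central.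

Do the two carbon-oxygen bonds change together or one after the other? C3-O8 reaches half of its change at 39% of the stretch of the path in which the bonds change, and C7-O8 reaches half of its change at 69% of that stretch. As to the sequence, the blind forecast that C3-O8 would change before C7-O8 along the path holds: along the path C3-O8 changes before C7-O8. The forecast that the path would run in two stages does not hold: the path has a single stage.

Back to C7-O8 and C3-O8. 59% into the stretch of the path in which the bonds change, the electronic energy at B3LYP-D3(BJ)/def2-SVP in the gas phase stands at 62.9 kcal/mol above the minimum at the reactant end of the path; C7-O8 is 2.24 Å long (bond order 0.33), C3-O8 is 2.32 Å long (0.27). The point at 59% of that stretch is not the path's end: its energy stands 58.0 kcal/mol above the minimum at the product end of the path. Next comes a reaction energy of 4.9 kcal/mol in electronic energy between the minima at the two ends of the path at B3LYP-D3(BJ)/def2-SVP in the gas phase. At this level, the step between these minima is more uphill than the forecaster's guess of roughly comparable energies suggested.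

How high is the barrier? The calculation gives a barrier in electronic energy above the minimum at the reactant end of the path at B3LYP-D3(BJ)/def2-SVP in the gas phase that comes to 62.9 kcal/mol. Beside it stands a barrier in electronic energy above the minimum at the reactant end of the path at ωB97M-V/def2-TZVP//B3LYP-D3(BJ)/def2-SVP in the gas phase that comes to 62.1 kcal/mol. The blind forecast of 33.0 kcal/mol for the barrier in electronic energy above the minimum at the reactant end of the path at B3LYP-D3(BJ)/def2-SVP in the gas phase was 29.9 kcal/mol too low.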